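`Cl/[CH:6]=[CH:4]\[CH:2]=[CH2:9].O=C1C=C(F)C(=O)[CH:5]=[CH:8]1`

What has to change for these two molecules to become one? Two new bonds are needed: C9-C5 forms and C6-C8 forms. Nothing is broken outright. Within the diene `Cl/[CH:6]=[CH:4]\[CH:2]=[CH2:9]`, C9-C2 drops to a single bond and C4-C6 drops to a single bond, while C2-C4 rises to a double bond. In the ring partner `O=C1C=C(F)C(=O)[CH:5]=[CH:8]1`, C5-C8 drops to a single bond. Chlorine stays on C6. The fluorine sits on the other carbon-carbon double bond of the six-membered ring and takes no part in the bond changes. The product is `O=C1C=C(F)C(=O)[C@H:5]2[CH2:9][CH:2]=[CH:4][C@H:6](Cl)[C@@H:8]12`, with a new six-membered ring joined to the old one along C5-C8.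

What does the saddle point look like? In the calculation the reacting atoms form a ring of six atoms there, and the approach is endo.

Before any energy is quoted, a sceptic asks what the number refers to. The convention is this: the level is B3LYP-D3(BJ)/def2-SVP in the gas phase and the energies are given in electronic energy, unless something else is named; a barrier is counted from the separated molecules. The saddle point and the minima on both sides were optimised at that level; all other levels are single points on those structures.

How high is the barrier at the level of the geometries? The computed answer is a barrier in electronic energy above the separated molecules at B3LYP-D3(BJ)/def2-SVP in the gas phase that comes to 11.3 kcal/mol.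

What do the remaining levels say of the same saddle point? One of them yields a barrier in electronic energy above the separated molecules at M06-2X/def2-TZVP//B3LYP-D3(BJ)/def2-SVP in the gas phase that comes to 18.0 kcal/mol. A further one yields a barrier in electronic energy above the separated molecules at ωB97M-V/def2-TZVP//B3LYP-D3(BJ)/def2-SVP in the gas phase that comes to 18.5 kcal/mol. The last one returns a barrier in electronic energy above the separated molecules at ωB97X-D/def2-TZVP//B3LYP-D3(BJ)/def2-SVP in the gas phase that comes to 20.8 kcal/mol.

And what does the step release or cost overall? The level of the geometries has a reaction energy of -43.5 kcal/mol in electronic energy between the separate, relaxed molecules of the two sides at B3LYP-D3(BJ)/def2-SVP in the gas phase. Then come a reaction energy of -42.2 kcal/mol in electronic energy between the separate, relaxed molecules of the two sides at M06-2X/def2-TZVP//B3LYP-D3(BJ)/def2-SVP in the gas phase and a reaction energy of -45.3 kcal/mol in electronic energy between the separate, relaxed molecules of the two sides at ωB97M-V/def2-TZVP//B3LYP-D3(BJ)/def2-SVP in the gas phase. The fourth value is a reaction energy of -43.5 kcal/mol in electronic energy between the separate, relaxed molecules of the two sides at ωB97X-D/def2-TZVP//B3LYP-D3(BJ)/def2-SVP in the gas phase.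

By how much does each barrier differ from that of the geometries' own level? In the same order of levels: set against B3LYP-D3(BJ)/def2-SVP, M06-2X/def2-TZVP//B3LYP-D3(BJ)/def2-SVP raises the barrier, counted from the separated molecules, by 6.7 kcal/mol, both in electronic energy in the gas phase. Set against B3LYP-D3(BJ)/def2-SVP, ωB97M-V/def2-TZVP//B3LYP-D3(BJ)/def2-SVP raises the barrier, counted from the separated molecules, by 7.2 kcal/mol, both in electronic energy in the gas phase. Set against B3LYP-D3(BJ)/def2-SVP, ωB97X-D/def2-TZVP//B3LYP-D3(BJ)/def2-SVP raises the barrier, counted from the separated molecules, by 9.5 kcal/mol, both in electronic energy in the gas phase.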